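The ring in which the bonds change holds six atoms at the saddle point, and all six carry labels in the reaction as drawn: `C/[CH:6]=[CH:8]/[CH:5]=[CH:9]/C.COC(=O)C[CH:3]=[O:4]>>COC(=O)C[C@@H:3]1[C@@H:6](C)[CH:8]=[CH:5][C@@H:9](C)[O:4]1`

As drawn, from left to right, this step is a hetero-Diels-Alder reaction of a diene with a heterodienophile.

Read the labels along the chain of the diene and they run C6, C8, C5, C9, with a methyl group on each of the two ends, C6 and C9. The other partner brings C3 and O4, its aldehyde group, and C3 is tied through a methylene to the ester group. Two bonds form: C6-C3 and C9-O4. C8-C5 rises to a double bond. C6-C8 and C5-C9 each drop to a single bond, and so does C3-O4. The calculation describes the saddle point as exo.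

That saddle point and the minima on both sides were optimised at B3LYP-D3(BJ)/def2-SVP, and every other level here is a single point on those structures. How high is the barrier on this one set of structures, and how far apart do the levels put it? What happens to the reaction energy?

What follows is electronic energy at B3LYP-D3(BJ)/def2-SVP in the gas phase, with each barrier counted from the separated molecules, wherever nothing else is named. The saddle point carries a 19.5 kcal/mol barrier above the separated molecules, in electronic energy at B3LYP-D3(BJ)/def2-SVP in the gas phase. A first single point on the same structures yields a 28.6 kcal/mol barrier above the separated molecules, in electronic energy at B3LYP/def2-SVP//B3LYP-D3(BJ)/def2-SVP in the gas phase. A second single point, with another functional and another basis set, yields a 24.5 kcal/mol barrier above the separated molecules, in electronic energy at ωB97M-V/def2-TZVP//B3LYP-D3(BJ)/def2-SVP in the gas phase.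

Now the two ends of the step, the separated starting molecules and the product. The optimisation level puts them at a reaction energy of -27.3 kcal/mol between the separate, relaxed molecules of the two sides, in electronic energy at B3LYP-D3(BJ)/def2-SVP in the gas phase. The first single point comes to a reaction energy of -17.6 kcal/mol between the separate, relaxed molecules of the two sides, in electronic energy at B3LYP/def2-SVP//B3LYP-D3(BJ)/def2-SVP in the gas phase. The second comes to a reaction energy of -28.7 kcal/mol between the separate, relaxed molecules of the two sides, in electronic energy at ωB97M-V/def2-TZVP//B3LYP-D3(BJ)/def2-SVP in the gas phase.

Next, the shifts in the barrier, in the same order of levels. Start with the dispersion term: at B3LYP-D3(BJ)/def2-SVP, in electronic energy, the D3(BJ) dispersion term lowers the barrier, counted from the separated molecules, by 9.1 kcal/mol. For the remaining single point, with B3LYP-D3(BJ)/def2-SVP as the reference, ωB97M-V/def2-TZVP//B3LYP-D3(BJ)/def2-SVP gives a barrier, counted from the separated molecules, that is 5.0 kcal/mol higher, in electronic energy in the gas phase.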